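How high is the barrier for this ring to lose its two hydrogens, and which number should I quote for it?

Start with the drawing: `c1cc([C@H:6]2O[CH2:7][CH:8]=[CH:2]2)ccn1>>c1cc(-[c:6]2o[cH:7][cH:8][cH:2]2)ccn1.[H][H]`. In the five-membered ring, C6 carries H6 and a pyridyl group and is bonded to the ring oxygen. C7 is also bonded to that oxygen and carries H7. C2 and C8 complete the ring and are joined by a double bond, with C2 attached to C6 and C8 attached to C7.

As drawn, from left to right, this step is a loss of dihydrogen from a five-membered ring (a 1,4-elimination across the ring).

H6-C6 and C7-H7 break, and H6-H7 forms. C6-C2 and C8-C7 each rise to a double bond, and C2-C8 drops to a single bond, so the ring becomes a furan.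

What would one expect from these structures alone? The forecaster reasoned that H6-C6 and C7-H7 would have to be largely broken before H6-H7 and the furan ring repaid the cost. It also expected the pyridyl group to ease the loss of H6 somewhat. The forecaster mistakenly judged the exchange of bonds alone to be roughly neutral or slightly uphill, though such an exchange is strongly uphill before aromaticity is counted. It reasoned that the furan ring would repay too little, so it expected the products to lie above the reactant.

Now we need a convention: unless something else is named, an energy here is an electronic energy at ωB97M-V/def2-TZVP on geometries from B3LYP-D3(BJ)/def2-SVP in the gas phase, and a barrier is counted from the reactant at its lowest located minimum. This step has a barrier in electronic energy above the reactant at its lowest located minimum at ωB97M-V/def2-TZVP//B3LYP-D3(BJ)/def2-SVP in the gas phase that comes to 52.1 kcal/mol. On the height of the saddle point, the blind forecast of 52.0 kcal/mol for the barrier in electronic energy above the reactant at its lowest located minimum at ωB97M-V/def2-TZVP//B3LYP-D3(BJ)/def2-SVP in the gas phase was 0.1 kcal/mol too low, which counts as a hit. The step ends with a reaction energy in electronic energy between the separate, relaxed molecules of the two sides at ωB97M-V/def2-TZVP//B3LYP-D3(BJ)/def2-SVP in the gas phase that comes to 10.8 kcal/mol. The blind forecast of 12.0 kcal/mol for the reaction energy in electronic energy between the separate, relaxed molecules of the two sides at ωB97M-V/def2-TZVP//B3LYP-D3(BJ)/def2-SVP in the gas phase was 1.2 kcal/mol too high, which counts as a hit.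

Next, keep the geometries and change the method: the barrier in electronic energy above the reactant at its lowest located minimum in the gas phase, always with the saddle point and the minima on both sides as optimised at B3LYP-D3(BJ)/def2-SVP, comes to 48.5 kcal/mol at B3LYP-D3(BJ)/def2-SVP, 51.7 kcal/mol at B3LYP-D3(BJ)/6-31G(d), 53.6 kcal/mol at ωB97X-D/6-311+G(d,p) and 52.1 kcal/mol at ωB97M-V/def2-TZVP. Counted as a shift, in electronic energy in the gas phase, the change from B3LYP-D3(BJ)/def2-SVP to B3LYP-D3(BJ)/6-31G(d)//B3LYP-D3(BJ)/def2-SVP raises the barrier, counted from the reactant at its lowest located minimum, by 3.1 kcal/mol. Likewise, in electronic energy in the gas phase, the change from B3LYP-D3(BJ)/def2-SVP to ωB97X-D/6-311+G(d,p)//B3LYP-D3(BJ)/def2-SVP raises the barrier, counted from the reactant at its lowest located minimum, by 5.1 kcal/mol.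

The last question is the medium. Going from the gas phase to a conductor-like polarizable continuum model of toluene at B3LYP-D3(BJ)/def2-SVP, in electronic energy, moves the barrier, counted from the reactant at its lowest located minimum, by 0.3 kcal/mol, which counts as about the same, and going from the gas phase to the SMD (solvation model based on density) continuum model of toluene at B3LYP-D3(BJ)/def2-SVP, in electronic energy, moves the barrier, counted from the reactant at its lowest located minimum, by 0.5 kcal/mol, which counts as about the same. Then comes the second solvent: going from the gas phase to a conductor-like polarizable continuum model of acetonitrile at B3LYP-D3(BJ)/def2-SVP, in electronic energy, moves the barrier, counted from the reactant at its lowest located minimum, by 0.6 kcal/mol, which counts as about the same, and going from the gas phase to the SMD (solvation model based on density) continuum model of acetonitrile at B3LYP-D3(BJ)/def2-SVP, in electronic energy, moves the barrier, counted from the reactant at its lowest located minimum, by 0.7 kcal/mol, which counts as about the same.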